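In `C[c:6]1[cH:8][n:4][cH:7][n:9]1O>>C/[C:6]([CH:8]1[N:4]=[CH:7]1)=[N:9]\O` a new bond C7-C8 has to form, and the bond N9-C7 breaks. Its class: steps of two public data sets, computed anew, in which bonds between the same elements form, break and change their order in the same pattern.

The starting material is an imidazole, a neutral five-membered ring of three carbons and two nitrogens. Going round the ring, the atoms run C6, C8, N4, C7, N9 and back to C6. The substituents are easy to place: a methyl group on C6, a hydroxy group on N9, and one hydrogen each on C8 and C7. N4 carries nothing beyond its two ring bonds. C7 sits between the two nitrogens, while C8 sits between C6 and N4.

Both C7 and C8 are bonded to N4, so C7-C8 closes a three-membered ring on that nitrogen. N9-C7 breaks, which opens the original ring and takes N9 out of any ring. Two more bonds have to be rewritten to keep the valences right. C6-C8 drops to a single bond and N9-C6 rises to a double bond. On the other side of the molecule, C8-N4 stays a single bond and C7-N4 stays a double bond, as in the imidazole's Kekulé form. As drawn, no hydrogen changes its atom, and the methyl and hydroxy groups stay where they were, so the product is an isomer of the starting material.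

That product is an azirine carrying an oxime side chain. In the new ring, C7 bears its hydrogen and C8 bears its hydrogen plus the side chain, attached through C6. The oxime carbon C6 bears the methyl group, and the oxime nitrogen N9 bears the hydroxy group.

The geometries come from B3LYP-D3(BJ)/def2-SVP; the barriers, electronic energies in the gas phase, count from the minimum at the reactant end of the path. The barrier of this step: 98.5 kcal/mol at M06-2X/def2-TZVP; 97.1 kcal/mol at ωB97M-V/def2-TZVP; the move, -1.4 kcal/mol. The class's own record, 52 steps computed alike: a median move of -1.0 kcal/mol, eight of ten from -1.5 kcal/mol to -0.6 kcal/mol: this step lies inside that span. A next step of this class computed alike: its barrier at M06-2X/def2-TZVP plus the class's median, give or take 0.5 kcal/mol, is what to expect at ωB97M-V/def2-TZVP: it held in eight of ten or more of these steps. On this step itself 98.5 kcal/mol with the median added gives 97.5 kcal/mol, 0.4 kcal/mol from the 97.1 kcal/mol at ωB97M-V/def2-TZVP: within that allowance; with nothing added the two barriers lie 1.4 kcal/mol apart; this step is itself among the 52 steps counted.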